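What is the barrier of this step: `Cc1ccc2c(c1)c(/N=N/C(=O)Nc1c(C)cccc1C)[c:6]([nH]2)[O-:7].[CH3:9][Cl:4]>>N(=N\c1c2cc(ccc2[nH][c:6]1[O:7][CH3:9])C)/C(=O)Nc1c(cccc1C)C.[Cl-:4]`?

Two bonds have to change: O7-C9 forms and C9-Cl4 breaks. In the reactants O7 bears the negative charge and is bonded to C6, while C9 is the methyl carbon bonded to Cl4. In the products O7 is bonded to both C6 and C9, and Cl4 stands alone as chloride, with the negative charge on it. As drawn, the step is an SN2 attack on an alkyl halide by an aryloxide.

Your question sounds as if it had one answer, yet one saddle point can be quoted as several numbers, all correct. Let us put it as three questions. How high does the saddle point stand in bare electronic energy? What becomes of that figure in another kind of energy? And what becomes of it when the zero moves?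

We fix the ground first: barriers start from the separate molecules, as gas-phase electronic energy, unless noted. Behind both geometries and energies stands OrbMol v2, which is a neural network potential. In these terms the calculation gives the step a 15.2 kcal/mol barrier in electronic energy above the isolated molecules. One initial conformer lies behind the barrier.

Next comes the kind of energy. Treating low modes after Grimme means giving each vibration an entropy between that of a harmonic oscillator and that of a free rotor, closer to the rotor the softer the vibration, while zero-point energy and enthalpy stay harmonic. In free energy (low modes treated after Grimme, at 298 K and 1 atm), the barrier counted from the separate molecules lies 12.7 kcal/mol higher than in electronic energy. The saddle point now carries a 27.9 kcal/mol barrier in free energy above the separate molecules.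

Then comes the zero. From where is the barrier counted? The minimum in which the two partners have met is a zero of its own. Counting from the complex of the two partners instead of the separated molecules puts 7.9 kcal/mol on the electronic barrier. That puts the saddle point at a 23.1 kcal/mol barrier in electronic energy above the partners' complex. The free-energy counterpart is a 24.3 kcal/mol barrier in free energy above the complex of the two partners. The potential was built to copy ωB97M-V/def2-TZVPD.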